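`C[N:5](C)C.C[CH:7](C)[Br:9]`

Look at the bonds before anything else. N5-C7 forms and C7-Br9 breaks, and these are the two changes of the step. The amine `C[N:5](C)C` carries three methyl groups on N5. The bromide `C[CH:7](C)[Br:9]` has C7 bonded to two methyl groups, one hydrogen and Br9. On the product side you find the cation `C[CH:7](C)[N+:5](C)(C)C`, where N5 has four carbon neighbours and a formal positive charge, and beside it the anion `[Br-]`. Two neutral molecules go in, two ions come out.

What do you want to know now? How high is the saddle point between the two sides? And from which starting point do you count that height? A number means something only once its convention is fixed, and here it is: energies are given in electronic energy at ωB97M-V/def2-TZVP//B3LYP-D3(BJ)/ma-def2-SVP (no p functions on hydrogen) in a conductor-like polarizable continuum model of acetonitrile, unless something else is named, and a barrier is counted from the separated molecules; the geometries were optimised in that medium too.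

With that fixed, take the climb itself. For this saddle point the calculation gives a barrier in electronic energy above the separated molecules at ωB97M-V/def2-TZVP//B3LYP-D3(BJ)/ma-def2-SVP (no p functions on hydrogen) in a conductor-like polarizable continuum model of acetonitrile that comes to 12.6 kcal/mol.

Is that the one figure you can quote? Is there a second starting point for the count? For the same saddle point you also get a barrier in electronic energy above the complex of the two partners at ωB97M-V/def2-TZVP//B3LYP-D3(BJ)/ma-def2-SVP (no p functions on hydrogen) in a conductor-like polarizable continuum model of acetonitrile that comes to 15.4 kcal/mol.

How does the distance between the two starting points look at the level of the geometry itself? There, counted from the complex of the two partners the barrier in electronic energy at B3LYP-D3(BJ)/ma-def2-SVP (no p functions on hydrogen) in a conductor-like polarizable continuum model of acetonitrile is 3.4 kcal/mol higher than counted from the separated molecules. One caution: in a basis of this size each partner borrows the other's basis functions once the two are close, which lowers the complex and the transition state by a few kcal/mol against the separated molecules (basis-set superposition).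

Now keep the geometries, and change only the level at which the energy is evaluated. What does each one give? Set side by side, on the geometries optimised at B3LYP-D3(BJ)/ma-def2-SVP (no p functions on hydrogen), the saddle point's and those of the minima on both sides, the barrier in electronic energy above the separated molecules in a conductor-like polarizable continuum model of acetonitrile comes to 6.7 kcal/mol at B3LYP-D3(BJ)/ma-def2-SVP (no p functions on hydrogen), 7.9 kcal/mol at B3LYP-D3(BJ)/def2-TZVP, 11.7 kcal/mol at PBE0-D3(BJ)/def2-TZVP and 12.6 kcal/mol at ωB97M-V/def2-TZVP.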